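`[H]/N=[C:4](\[N:8]=[N:9]\C)[O:3]C>>C[N:9]([N:8]=[C:4]=N)[O:3]C` In this step a methoxy group leaves the imidate carbon and arrives at the methyl-bearing nitrogen of the azo group: O3-N9 forms and C4-O3 breaks, and the reacting atoms make a ring of four atoms at the transition state. Which has come furthest at the transition state, the new bond between the methoxy oxygen and the methyl-bearing azo nitrogen or the bond between that oxygen and the imidate carbon?

In the order reactant end of the path, transition state, product end, the bonds that change have these Wiberg orders (IAO basis, at B3LYP-D3(BJ)/def2-SVP): O3-N9 0.00, 0.64, 0.94; C4-O3 1.09, 0.57, 0.01; N8-N9 1.86, 1.17, 1.02; C4-N8 1.01, 1.44, 1.87. By the computed orders, among the bonds that form or break the one furthest along at the transition state is O3-N9, which forms, at 68% of its change in bond order; the one least far along is C4-O3, which breaks, at 49%. Here O3 is the oxygen of the methoxy group, N9 the azo nitrogen that bears a methyl group, and C4 the carbon that also holds the imine nitrogen. C4-O3 makes up 53% of the stretching of the two forming and breaking bonds in the transition state's imaginary mode (538i cm-1): the largest share.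

The IAO charges on the labelled atoms, at B3LYP-D3(BJ)/def2-SVP, in e, again at the reactant end of the path, the transition state and the product end: N9 -0.09, 0.04, 0.02; N8 -0.18, -0.35, -0.23; C4 0.42, 0.39, 0.31; O3 -0.31, -0.26, -0.33. N8 is the azo nitrogen bonded to C4, placed between that carbon and N9 in the four-membered ring. In the calculation, of the three places it is at the transition state that N8 is most negative: by 0.17 e against the reactant end of the path, by 0.12 e against the product end. N9 stands next to N8 and is the atom that receives the methoxy oxygen. On the computed charges, among the labelled atoms N9 has become more positive by 0.13 e on the way to the transition state, more than any other. Added up over the changing bonds that end at one atom, the Wiberg orders at the reactant end of the path, at the transition state and at the product end come to: N8 (N8-N9 and C4-N8): 2.87, 2.61, 2.89, lowest at the transition state; N9 (O3-N9 and N8-N9): 1.86, 1.81, 1.96, at the transition state neither lowest nor highest by as much as 0.10. Where a labelled atom with two or more changing bonds is more negative at the transition state than at either end of the path, the sum of these bonds' orders is lowest at the transition state, by 0.10 or more against both ends, in 95 of every 100 such atoms in the steps computed for this set as this one was, neither lowest nor highest by that much in 5, and highest in 0; N8 belongs to the 95 with the lowest sum at the transition state. For the passage of the methoxy group from C4 to N9 the calculation gives a barrier in electronic energy above the minimum at the reactant end of the path at ωB97M-V/def2-TZVP//B3LYP-D3(BJ)/def2-SVP in the gas phase that comes to 77.3 kcal/mol.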